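Which bonds change between which atoms in the step `Br[C:7]#[CH:8].Cl[B:6](Cl)[Cl:3]>>Cl[B:6](Cl)/[CH:8]=[C:7](/Br)[Cl:3]`, and what margin belongs to a barrier of this class? C8-B6 and C7-Cl3 have to be made, and B6-Cl3 has to be broken. The step drawn here, read from left to right, is a haloboration of an alkyne, boron and the halogen adding to one side over four centres. One molecule is the terminal alkyne `[CH:8]#[C:7]Br`, bromoacetylene: C7 carries the bromine, C8 carries a hydrogen, and the two carbons share a triple bond. The other is boron trichloride, `Cl[B:6](Cl)[Cl:3]`, in which B6 holds three chlorines, Cl3 among them. C8-C7 drops to a double bond. The product `Cl[B:6](Cl)/[CH:8]=[C:7](\[Cl:3])Br` is an alkene: C8 now bears the dichloroboryl group beside its hydrogen, C7 bears Cl3 beside its bromine, and Cl3 stands cis to B6 across the new double bond.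

Both barriers count from the separated molecules, at B3LYP-D3(BJ)/def2-SVP, with geometries and harmonic frequencies of that level, as ideal gases at 298.15 K and 1 atm each; in this class two molecules meet at the saddle point. To the electronic barrier are added the changes in zero-point energy and thermal enthalpy and the entropy term, which is minus the temperature times the change in entropy. This step's barrier: 13.3 kcal/mol in electronic energy, 23.7 kcal/mol in free energy; the correction is +10.4 kcal/mol. Two molecules become one unit at the saddle point, so free motion turns into vibration: the entropy term alone comes to +10.6 kcal/mol. 59 of this class's steps give a median correction of +12.3 kcal/mol; their middle four fifths span +10.4 kcal/mol to +13.9 kcal/mol; the step told here lies at the lower end of that range. The rule to carry over: electronic barrier plus 12.3 kcal/mol gives the barrier in free energy, within 1.9 kcal/mol for at least four in five counted steps. The rule's answer for this step is 25.6 kcal/mol, the calculated barrier 23.7 kcal/mol; they part by 1.9 kcal/mol: inside the margin.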